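What could the forecaster see? It had the structures, the bonds that change, the level and the medium, and it had no number from any calculation. Here is the reaction as it was drawn: `[H]/N=[CH:3]/[O:7]/[CH:8]=[CH:4]\C>>[H]/N=[CH:3]/[CH:4](C)[CH:8]=[O:7]`. Read the left side with me. C3 carries the imine nitrogen and is joined through O7 to C8, and C8 is double-bonded to C4, which carries the methyl group. On the right, C3 is bonded to C4, and C8 carries O7 as a carbonyl. So what has to happen? The new bond C3-C4 forms and C3-O7 breaks, while C8-O7 rises to a double bond and C8-C4 drops to a single bond.

What would you say from these drawings alone? The forecaster mistakenly reasoned that a shift of the Claisen kind was at work, whereas the drawing shows a four-centre shift in which C3 itself moves from O7 to C4. It thought that the imine nitrogen on C3 would strengthen the starting carbon-oxygen bond a little. That bond should then be harder to stretch, and the barrier should go slightly up. The methyl group on C4 was thought to have a small net effect. Still assuming a Claisen shift, the forecaster concluded that the barrier should sit a little above that of ordinary aliphatic shifts of this kind.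

And the geometry? The forecaster argued that such shifts should be neither strongly associative nor dissociative. It expected C3-O7 to be clearly stretched at the saddle point. It expected C3-C4 to be the longer of the two, because a carbon-carbon bond should be intrinsically longer and the new bond should be only partly made. The forecaster pictured the breaking and the making as comparably advanced, and it judged the energy released to be moderate. It concluded that the transition state would be central.

Now open the calculation. The computed path carries a single imaginary frequency of 526i cm-1, and the path runs in one stage. Take the breaking bond, for which the optimised structures have C3-O7 at 1.35 Å at the reactant end of the path and C3-O7 at 1.91 Å at the transition state. The forecast of 1.95 Å for C3-O7 is 0.04 Å longer than the calculated value and counts as a hit. Now take the other bond, with C3-C4 at 1.51 Å at the product end of the path and C3-C4 at 2.30 Å at the transition state. The forecast of 2.25 Å for C3-C4 is 0.05 Å shorter than the calculated value and counts as a hit.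

How high is the climb? Energies are given in electronic energy at M06-2X/def2-TZVP//B3LYP-D3(BJ)/def2-SVP in the gas phase, unless something else is named, and a barrier is counted from the minimum at the reactant end of the path. For this rearrangement the calculation arrives at a 72.6 kcal/mol barrier in electronic energy above the minimum at the reactant end of the path at M06-2X/def2-TZVP//B3LYP-D3(BJ)/def2-SVP in the gas phase. The blind forecast of 31.0 kcal/mol for the barrier in electronic energy above the minimum at the reactant end of the path at M06-2X/def2-TZVP//B3LYP-D3(BJ)/def2-SVP in the gas phase lies 41.6 kcal/mol under the calculated value.

One convention comes next: by bond order is meant the Wiberg bond order in the IAO basis, by charge the IAO charge, at B3LYP-D3(BJ)/def2-SVP. What do the four changing bonds look like at the top of the climb? You find a bond order of 0.20 for C3-C4 at the transition state and a bond order of 0.30 for C3-O7. The carbonyl carbon's two bonds show a bond order of 1.15 for C8-O7 and a bond order of 1.32 for C8-C4. What about the atom that is being handed over from one partner to the other? Its oxygen neighbour appears as O7 with a charge of -0.30 e at the reactant end of the path and as O7 with a charge of -0.51 e at the transition state. Which of the two bonds is doing the moving in the vibration that crosses the saddle? C3-O7 makes up 74% of the stretching of the two forming and breaking bonds in the imaginary mode, and C3-C4 makes up 26% of the stretching of the two forming and breaking bonds in the imaginary mode. Put the same question to the bond orders, and you read that C3-C4 has made 18% of its change in bond order at the transition state, while C3-O7 has made 73% of its change in bond order. At the transition state, C3-C4 is less advanced than C3-O7. The breaking is further ahead of the making than the forecaster expected when it pictured them as comparably advanced. As for the sequence, along the path C3-O7 changes before C3-C4. Where does that leave the whole structure? On average the two forming and breaking bonds stand at 45% of their change in bond order at the transition state, with a synchronicity of 0.40 at the transition state. The blind forecast that the transition state would be central holds: this is a central transition state.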